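Look with me at `[H]/N=[C:2]1\[O:6][C@H:4](C)[C@@H:9]1N` and read off what sits where. You have a ring of four atoms as drawn: C2, O6, C4 and C9. C2 carries an exocyclic imine nitrogen with its hydrogen. C4 carries a methyl group and is bonded to the ring oxygen O6. C9 carries an amino group and stands between C2 and C4.

What has to happen to reach `C[CH:4]=[O:6]` and `N=[C:2]=[CH:9]N`? Two ring bonds go: C4-C9 breaks and O6-C2 breaks. The two ring bonds that remain change as well: C4-O6 rises to a double bond, which gives the aldehyde, and C2-C9 rises to a double bond, which gives the cumulated fragment that keeps both nitrogen atoms. At the saddle point the reacting atoms form a ring of four atoms. The whole change is `[H]/N=[C:2]1\[O:6][C@H:4](C)[C@@H:9]1N>>C[CH:4]=[O:6].N=[C:2]=[CH:9]N`.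

Where were the structures found? The saddle point and the minima on both sides of it were optimised at B3LYP-D3(BJ)/def2-SVP in the gas phase; every other level you will meet here is a single point on those structures.

Now the open questions. How high is the barrier for taking this ring apart? How does the number differ when another level evaluates the same structures? And what does the dispersion term contribute? Before any energy, note the convention: what follows is electronic energy at B3LYP-D3(BJ)/def2-SVP in the gas phase wherever nothing else is named, with each barrier counted from the minimum at the reactant end of the path.

Start with the dispersion term, the one thing that separates the two levels sharing a basis set: at B3LYP-D3(BJ)/def2-SVP, in electronic energy, the D3(BJ) dispersion term moves the barrier, counted from the minimum at the reactant end of the path, by 0.3 kcal/mol, which counts as about the same.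

Next, take the second hybrid in the list with its own basis set: going from B3LYP-D3(BJ)/def2-SVP to M06-2X/def2-TZVP//B3LYP-D3(BJ)/def2-SVP, in electronic energy in the gas phase, raises the barrier, counted from the minimum at the reactant end of the path, by 6.6 kcal/mol.

What of the last level? Here you find that going from B3LYP-D3(BJ)/def2-SVP to ωB97M-V/def2-TZVP//B3LYP-D3(BJ)/def2-SVP, in electronic energy in the gas phase, raises the barrier, counted from the minimum at the reactant end of the path, by 8.4 kcal/mol.

With the shifts on the board, you can write down the barriers themselves, in the same order of levels: the barrier in electronic energy above the minimum at the reactant end of the path in the gas phase, always with the saddle point and the minima on both sides as optimised at B3LYP-D3(BJ)/def2-SVP, comes to 52.2 kcal/mol at B3LYP-D3(BJ)/def2-SVP, 52.5 kcal/mol at B3LYP/def2-SVP, 58.8 kcal/mol at M06-2X/def2-TZVP and 60.6 kcal/mol at ωB97M-V/def2-TZVP.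

That leaves the other end of the path, the aldehyde and its partner. Where do they lie? The geometry's own level yields a 26.4 kcal/mol reaction energy in electronic energy between the minima at the two ends of the path at B3LYP-D3(BJ)/def2-SVP in the gas phase. Leaving the dispersion term out, you obtain a 24.2 kcal/mol reaction energy in electronic energy between the minima at the two ends of the path at B3LYP/def2-SVP//B3LYP-D3(BJ)/def2-SVP in the gas phase. The third level returns a 28.6 kcal/mol reaction energy in electronic energy between the minima at the two ends of the path at M06-2X/def2-TZVP//B3LYP-D3(BJ)/def2-SVP in the gas phase. For the fourth, the calculation finds a 29.7 kcal/mol reaction energy in electronic energy between the minima at the two ends of the path at ωB97M-V/def2-TZVP//B3LYP-D3(BJ)/def2-SVP in the gas phase.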